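Read the groups at the reacting atoms in `N#CC[N:9]=[N+:2]=[N-:5].C[C:4]#[CH:7]>>C[c:4]1[n:5][n:2][n:9](CC#N)[cH:7]1`. On the left stands the azide, a chain of three nitrogens: N9, N2, N5. N9 carries a methylene carbon, and that methylene carbon carries a cyano group, so the nitrile carbon stands two bonds from N9. N2, in the middle of the chain, bears the formal positive charge and has no substituent. N5, at the outer end, bears the formal negative charge and has no substituent either. The other molecule is propyne, with its triple bond between C4 and C7. C4 carries a methyl group. C7 carries one hydrogen, so this is a terminal alkyne, with two different ends.

As drawn, from left to right, this step is a 1,3-dipolar cycloaddition of an azide to an alkyne.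

Two bonds form, and each joins an end of the azide chain to an end of the alkyne. N9-C7 forms between the nitrogen that bears the cyanomethyl group and the carbon that bears the hydrogen. N5-C4 forms between the bare outer nitrogen and the carbon that bears the methyl group. In the drawing no bond breaks and nothing leaves, so every atom of both molecules ends up in the one product. The cyano group and the methyl group keep their bonds.

The product has one new feature, a five-membered triazole ring of three nitrogens and two carbons. C7-C4, drawn triple in the alkyne, and N2-N5, drawn double in the azide, are now ring bonds drawn aromatic, and C7 stands in the ring between the two substituted atoms, N9 and C4.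

Geometries from B3LYP-D3(BJ)/def2-SVP; on them electronic energies in the gas phase, barriers from the separated molecules. At B3LYP/def2-SVP this step's barrier is 18.8 kcal/mol, at B3LYP-D3(BJ)/def2-SVP 14.1 kcal/mol: a move by -4.7 kcal/mol. That move has a median of -6.6 kcal/mol in its class (125 steps computed alike) and runs from -8.0 kcal/mol to -5.2 kcal/mol in eight of ten: this step lies over the upper end of that span. For a next step of this class computed alike: add the class's median to the barrier at B3LYP/def2-SVP and allow for 1.4 kcal/mol: so near the sum came to the barrier at B3LYP-D3(BJ)/def2-SVP in eight of ten or more of these steps. Tried on this step: 12.2 kcal/mol expected, 14.1 kcal/mol found at B3LYP-D3(BJ)/def2-SVP: off by 1.9 kcal/mol, outside the allowance.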